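Let us start with what is drawn. The diene `[CH2:9]=[CH:2][C:5](=[CH2:7])C` carries a methyl group on C5, an inner carbon, and its two ends are the methylene carbons C7 and C9. The partner `C[N:8]=[O:1]` has a methyl group on N8, which is doubly bonded to O1. In the product `C[C:5]1=[CH:2][CH2:9][O:1][N:8](C)[CH2:7]1` we read a six-membered ring in which oxygen and nitrogen are neighbours. C7-N8 forms and C9-O1 forms. C7-C5 drops to a single bond, C2-C9 drops to a single bond, N8-O1 drops to a single bond, and C5-C2 rises to a double bond. At the saddle point the reacting atoms form a ring of six atoms, in the exo shape.

What would one say with the structures alone? The forecaster reasoned that the nitroso group should react readily because its pi bond was thought to be weak and polarized. It reasoned that the methyl group should push density toward C7 and that this end should pair naturally with nitrogen, so no extra cost was expected from the way the partners join. For the reaction energy the forecaster argued that trading two pi bonds, one of them weak, for two sigma bonds should release energy. It thought that repulsion between the neighbouring lone pairs in the ring should take some of that release back.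

Now we need an energy, and a convention comes with it: what follows is electronic energy at ωB97M-V/def2-TZVP on geometries from B3LYP-D3(BJ)/def2-SVP in the gas phase wherever nothing else is named, with each barrier counted from the separated molecules. For this saddle point we write on the board a barrier in electronic energy above the separated molecules at ωB97M-V/def2-TZVP//B3LYP-D3(BJ)/def2-SVP in the gas phase that comes to 22.2 kcal/mol. On the height of the climb, the blind forecast of 12.0 kcal/mol for the barrier in electronic energy above the separated molecules at ωB97M-V/def2-TZVP//B3LYP-D3(BJ)/def2-SVP in the gas phase was 10.2 kcal/mol too low. Across the whole step the calculation gives a reaction energy in electronic energy between the separate, relaxed molecules of the two sides at ωB97M-V/def2-TZVP//B3LYP-D3(BJ)/def2-SVP in the gas phase that comes to -35.8 kcal/mol. The blind forecast of -32.0 kcal/mol for the reaction energy in electronic energy between the separate, relaxed molecules of the two sides at ωB97M-V/def2-TZVP//B3LYP-D3(BJ)/def2-SVP in the gas phase was 3.8 kcal/mol too high.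

Next, the starting point of the count. Taking the other zero, we get a barrier in electronic energy above the complex of the two partners at ωB97M-V/def2-TZVP//B3LYP-D3(BJ)/def2-SVP in the gas phase that comes to 22.6 kcal/mol.

Then the level of theory, with the geometries left as they are: the barrier in electronic energy above the separated molecules in the gas phase, always with the saddle point and the minima on both sides as optimised at B3LYP-D3(BJ)/def2-SVP, comes to 11.8 kcal/mol at B3LYP-D3(BJ)/def2-SVP, 11.6 kcal/mol at B3LYP-D3(BJ)/6-31G(d), 14.2 kcal/mol at PBE0-D3(BJ)/def2-TZVP, 17.7 kcal/mol at ωB97X-D/def2-SVP and 22.2 kcal/mol at ωB97M-V/def2-TZVP. Going through the shifts one by one, set against B3LYP-D3(BJ)/def2-SVP, B3LYP-D3(BJ)/6-31G(d)//B3LYP-D3(BJ)/def2-SVP moves the barrier, counted from the separated molecules, by 0.2 kcal/mol, which counts as about the same, both in electronic energy in the gas phase. With the next functional, set against B3LYP-D3(BJ)/def2-SVP, PBE0-D3(BJ)/def2-TZVP//B3LYP-D3(BJ)/def2-SVP raises the barrier, counted from the separated molecules, by 2.4 kcal/mol, both in electronic energy in the gas phase. And for the range-separated one in the small basis, set against B3LYP-D3(BJ)/def2-SVP, ωB97X-D/def2-SVP//B3LYP-D3(BJ)/def2-SVP raises the barrier, counted from the separated molecules, by 5.9 kcal/mol, both in electronic energy in the gas phase.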